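`C[N:6](C)[NH:4][O:3][CH3:5]`

Five atoms make up the ring in which the bonds change at the saddle point: N6, N4, O3, C5 and H5. In the reactant `C[N:6](C)[NH:4][O:3][CH3:5]` four of them lie along one chain, and H5 hangs on C5, the methyl carbon at the oxygen end.

What has to happen inside that ring? H5 crosses from carbon to nitrogen: C5-H5 breaks and N6-H5 forms. In the same step N6-N4 breaks, so the chain comes apart between its two nitrogen atoms.

What is left on each side? N6 keeps its two methyl groups and carries H5 away as `CNC`. The other fragment is `[H]/[N:4]=[O+:3]\[CH2-:5]`, drawn with a positive formal charge on O3 and a negative one on C5. The whole change reads `C[N:6](C)[NH:4][O:3][CH3:5]>>[H]/[N:4]=[O+:3]\[CH2-:5].C[NH:6]C`.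

Where do the geometries come from, and how are the energies counted? The saddle point and the minima on both sides of it were optimised at a single level, and every other level is a single point on those structures. For all that comes next, barriers are counted from the minimum at the reactant end of the path; unless something else is named they are given in electronic energy, in the gas phase, at B3LYP-D3(BJ)/def2-SVP.

How high is the climb at the level that found the geometries? The calculation gives a barrier of 61.6 kcal/mol in electronic energy above the minimum at the reactant end of the path at B3LYP-D3(BJ)/def2-SVP in the gas phase.

What does the same functional say once its dispersion term is left off? The answer for this saddle point is a barrier of 62.4 kcal/mol in electronic energy above the minimum at the reactant end of the path at B3LYP/def2-SVP//B3LYP-D3(BJ)/def2-SVP in the gas phase.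

What do the two other functionals give, each with its own basis set? The calculation gives a barrier of 71.9 kcal/mol in electronic energy above the minimum at the reactant end of the path at M06-2X/def2-TZVP//B3LYP-D3(BJ)/def2-SVP in the gas phase. The remaining functional yields a barrier of 70.5 kcal/mol in electronic energy above the minimum at the reactant end of the path at ωB97M-V/def2-TZVP//B3LYP-D3(BJ)/def2-SVP in the gas phase.

And the energy of the step as a whole? At the geometries' own level the calculation gives a reaction energy of 36.3 kcal/mol in electronic energy between the minima at the two ends of the path at B3LYP-D3(BJ)/def2-SVP in the gas phase. Next to it stand a reaction energy of 35.9 kcal/mol in electronic energy between the minima at the two ends of the path at B3LYP/def2-SVP//B3LYP-D3(BJ)/def2-SVP in the gas phase and a reaction energy of 42.4 kcal/mol in electronic energy between the minima at the two ends of the path at M06-2X/def2-TZVP//B3LYP-D3(BJ)/def2-SVP in the gas phase. The fourth value is a reaction energy of 42.5 kcal/mol in electronic energy between the minima at the two ends of the path at ωB97M-V/def2-TZVP//B3LYP-D3(BJ)/def2-SVP in the gas phase.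

How much does the barrier move against the geometries' own level? The levels are taken in the same order as above. Going from B3LYP-D3(BJ)/def2-SVP to B3LYP/def2-SVP//B3LYP-D3(BJ)/def2-SVP, in electronic energy in the gas phase, moves the barrier, counted from the minimum at the reactant end of the path, by 0.9 kcal/mol, which counts as about the same.

Then the second functional: going from B3LYP-D3(BJ)/def2-SVP to M06-2X/def2-TZVP//B3LYP-D3(BJ)/def2-SVP, in electronic energy in the gas phase, raises the barrier, counted from the minimum at the reactant end of the path, by 10.3 kcal/mol.

For the third, going from B3LYP-D3(BJ)/def2-SVP to ωB97M-V/def2-TZVP//B3LYP-D3(BJ)/def2-SVP, in electronic energy in the gas phase, raises the barrier, counted from the minimum at the reactant end of the path, by 8.9 kcal/mol.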